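`CC(C)(C)[S@@H+:5][Si-:1](C)C`

Reading the drawing: two methyl groups sit on Si1, while S5 carries a tert-butyl group and H5, and Si1 and S5 are directly bonded to each other. The step as drawn: `CC(C)(C)[S@@H+:5][Si-:1](C)C>>CC(C)(C)[S:5][SiH:1](C)C`. The step drawn here, read from left to right, is a shift of a hydrogen from sulfur to silicon in the Lewis adduct of a silylene with a single thiol molecule, the second half of the insertion into the S-H bond, computed in the gas phase.

The left side is a single molecule with formal charges on adjacent atoms: plus on S5, minus on Si1. Counting bonds there, S5 has three and Si1 has three. The silicon on the left carries no hydrogen, and the sulfur on the right carries none either. The right side is also a single molecule, and it has no formal charges anywhere. S5-H5 is gone on that side, and Si1-H5 is new. H5 ends on the direct neighbour of the atom it left. Counting again, S5 has two bonds and Si1 has four.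

The class is one in which one molecule becomes another; the level is B3LYP-D3(BJ)/def2-SVP in the gas phase, for geometries and harmonic frequencies too; each reaction energy is the difference between the reactant and the product, each at its lowest located minimum: what the product side has, less what the reactant side has; free energies are for ideal gases at 298.15 K, each species at 1 atm; the entropy term of a correction is minus that temperature times the change of entropy, so a loss of entropy gives it a plus sign. This step's reaction energy is -50.2 kcal/mol in electronic energy and -48.9 kcal/mol in free energy: a correction of +1.3 kcal/mol. By itself the entropy term is +0.8 kcal/mol: no molecule is gained or lost, so almost none of the free motion becomes vibration, or vibration free motion; the remaining +0.5 kcal/mol of the correction comes from zero-point energy and thermal enthalpy. Taking every class together, over 17,607 computed steps in which one molecule becomes another, none larger than 26 non-hydrogen atoms, the correction has a median of +0.1 kcal/mol, and four in five lie between -1.6 kcal/mol and +3.1 kcal/mol; without a class to go by, the rule by the count of molecules gives the estimate: the electronic reaction energy itself, with a margin of 3.0 kcal/mol. The 141 steps counted for this class have their median correction at +1.3 kcal/mol, and four in five of the corrections lie between +0.5 kcal/mol and +2.2 kcal/mol; the step told here stands inside that range. Knowing the class sharpens the estimate: add 1.3 kcal/mol to the electronic reaction energy of a further step to reach the one in free energy, margin 0.9 kcal/mol, that range's farthest reach from its median, which covers at least four in five of the counted steps; both margins are on the correction between the two kinds of energy, neither on the level's own error; a class whose margin is over half of its median (0.9 kcal/mol on 1.3 kcal/mol) settles the correction's sign in four cases of five and leaves its size between +0.5 kcal/mol and +2.2 kcal/mol: the sign carries over, the amount does not. On this step the rule by the count of molecules adds nothing: -50.2 kcal/mol against -48.9 kcal/mol computed, 1.3 kcal/mol apart, inside the count's margin of 3.0 kcal/mol. The class's rule on this step: -50.2 kcal/mol plus 1.3 kcal/mol gives -48.9 kcal/mol, which is the computed value to the tenth; here the class's rule comes nearer.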